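How far along its path does the saddle point of this step lie, and where does that place the step among others of its class?

The answer starts from what the two structures carry at their reacting atoms. In `O=c1o[cH:2][cH:1][cH:7][c:8]1C(F)(F)F`, C8 carries the trifluoromethyl group and no hydrogen, and its ring neighbours are C7 and the carbonyl carbon. C2, at the other end of the chain of four ring carbons, carries one hydrogen and is bonded to the ring oxygen, which links it to that same carbonyl carbon. C1 and C7, which lie between C2 and C8, carry one hydrogen each. In `c1ccc([C:6]#[CH:3])nc1`, C6 carries a pyridine ring, joined through the ring carbon next to the nitrogen, and C3 is the terminal alkyne carbon with its one hydrogen.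

The reaction as drawn is `O=c1o[cH:2][cH:1][cH:7][c:8]1C(F)(F)F.c1ccc([C:6]#[CH:3])nc1>>O=C1O[C@@H:2]2[CH:1]=[CH:7][C@@:8]1(C(F)(F)F)[C:6](c1ccccn1)=[CH:3]2`.

The step drawn here, read from left to right, is a Diels-Alder reaction of a 2-pyrone with an alkyne.

Read from the drawing, C2, C1, C7 and C8 are the four carbons of the diene, and C6 and C3 are the two carbons of the alkyne. Two bonds form: C8-C6 and C2-C3. The carbon with the trifluoromethyl group meets the carbon with the pyridine ring, and the carbon beside the ring oxygen meets the terminal alkyne carbon. No bond breaks in this step as drawn, and the ring oxygen and the carbonyl group stay in the product. C7-C1 rises to a double bond. C8-C7 drops to a single bond, and C1-C2 drops to a single bond. C6-C3 goes from a triple bond to a double bond. In the product, C8 has four carbon neighbours: the trifluoromethyl carbon, the carbonyl carbon, C7 and C6. C2 has its hydrogen, the ring oxygen, C1 and C3. C3 keeps its hydrogen, and C6 keeps the pyridine ring. The product is bicyclic: a six-membered carbon ring spanned by a bridge of two atoms, one oxygen and one carbonyl carbon.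

At B3LYP-D3(BJ)/def2-SVP in the gas phase: electronic energies, counted from the complex of the two partners; a bond's progress is the share made of its change in Wiberg bond order between the path's two ends. This step's barrier is 22.9 kcal/mol and its reaction energy -26.9 kcal/mol. The saddle point has C8-C6 at 2.90 Å (bond order 0.14) and C2-C3 at 1.86 Å (bond order 0.54). On the mean the two forming bonds have come 35% of their way at the saddle point; the 157 steps of its class computed alike show a median of 33%, eight of ten between 31% and 35%: this step lies at the upper edge of that span, within a point of its end. Of these steps the half with a reaction energy of -31.9 kcal/mol or under has its saddle points at a median of 32%, the other half at 34%: in this class the bonds have come less far at the saddle points of the more downhill steps; this step is of the less downhill half. Beside two other classes computed alike, from the most downhill on, each with its median reaction energy and the median of how far the bonds have come at its saddle points: a loss of carbon dioxide from a dioxazolone to an isocyanate (the Lossen type), 239 steps: -46.1 kcal/mol, 45%; this step's class, 157 steps: -31.9 kcal/mol, 33%; a [1,7]-sigmatropic hydrogen shift, 344 steps: -0.8 kcal/mol, 50%. A next step of this step's class has 2 points to allow for around the class's median: eight of ten or more of its steps keep within that; less far the more downhill that next step is.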